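The ring in which the bonds change has five atoms, and they can be read off the reaction as drawn: `CC[C:7]#[N+:2][O-:8].COC(=O)[C:4](Cl)=[CH2:1]>>CC[C:7]1=[N:2][O:8][C@:4](Cl)(C(=O)OC)[CH2:1]1`. C7, N2 and O8 come from one molecule, C4 and C1 from the other.

As drawn, from left to right, this step is a 1,3-dipolar cycloaddition of a nitrile oxide to an alkene.

C7 meets C1, and O8 meets C4. C7-C1 and O8-C4 are the two new bonds, C7-N2 drops to a double bond, and C1-C4 drops to a single bond. One saddle point stands between the two sides. How high is it? Does that height depend on the kind of energy quoted? Does it depend on the method used on the same structures?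

What number belongs to the bare electronic energy? Energies are given in electronic energy at ωB97M-V/def2-TZVP//B3LYP-D3(BJ)/def2-SVP in the gas phase, unless something else is named, and a barrier is counted from the separated molecules. For this saddle point the calculation gives a 10.9 kcal/mol barrier in electronic energy above the separated molecules at ωB97M-V/def2-TZVP//B3LYP-D3(BJ)/def2-SVP in the gas phase.

What happens once zero-point energy enters? The step now shows an 11.6 kcal/mol barrier in electronic energy with zero-point energy above the separated molecules at ωB97M-V/def2-TZVP//B3LYP-D3(BJ)/def2-SVP in the gas phase.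

And with enthalpy, the next kind of energy? Here the step has an 11.3 kcal/mol barrier in enthalpy above the separated molecules at ωB97M-V/def2-TZVP//B3LYP-D3(BJ)/def2-SVP in the gas phase.

What does free energy make of the same saddle point? The harmonic treatment comes first. It gives a 24.0 kcal/mol barrier in free energy (harmonic, 1 atm) above the separated molecules at ωB97M-V/def2-TZVP//B3LYP-D3(BJ)/def2-SVP in the gas phase. Seen as a shift, going from electronic energy to free energy (harmonic, 1 atm) at B3LYP-D3(BJ)/def2-SVP in the gas phase raises the barrier, counted from the separated molecules, by 13.1 kcal/mol.

What do the low modes contribute? Their treatment gives a 24.9 kcal/mol barrier in free energy (low modes after Grimme, 1 atm) above the separated molecules at ωB97M-V/def2-TZVP//B3LYP-D3(BJ)/def2-SVP in the gas phase.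

What remains is the reference state. A standard state is the reference concentration or pressure to which a free energy refers, and for dissolved molecules that reference is a fixed concentration and a gas pressure plays no part. The harmonic treatment, with this reference, comes to a 22.1 kcal/mol barrier in free energy (harmonic, 1 M) above the separated molecules at ωB97M-V/def2-TZVP//B3LYP-D3(BJ)/def2-SVP in the gas phase. The treatment of the low modes, with the same reference, comes to a 23.1 kcal/mol barrier in free energy (low modes after Grimme, 1 M) above the separated molecules at ωB97M-V/def2-TZVP//B3LYP-D3(BJ)/def2-SVP in the gas phase.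

What if the structures stay and only the method changes? Side by side, keeping the structures of the saddle point and of the minima on both sides as B3LYP-D3(BJ)/def2-SVP gave them, the barrier in electronic energy above the separated molecules in the gas phase is 5.6 kcal/mol at B3LYP-D3(BJ)/def2-SVP, 11.9 kcal/mol at B3LYP/6-31G(d), 5.6 kcal/mol at PBE0-D3(BJ)/def2-SVP, 7.9 kcal/mol at PBE0-D3(BJ)/def2-TZVP and 10.9 kcal/mol at ωB97M-V/def2-TZVP.

What does each change amount to on its own? In electronic energy in the gas phase, the change from B3LYP-D3(BJ)/def2-SVP to B3LYP/6-31G(d)//B3LYP-D3(BJ)/def2-SVP raises the barrier, counted from the separated molecules, by 6.2 kcal/mol. Next, in electronic energy in the gas phase, the change from B3LYP-D3(BJ)/def2-SVP to PBE0-D3(BJ)/def2-SVP//B3LYP-D3(BJ)/def2-SVP moves the barrier, counted from the separated molecules, by 0.0 kcal/mol, which counts as about the same. Last, in electronic energy in the gas phase, the change from B3LYP-D3(BJ)/def2-SVP to PBE0-D3(BJ)/def2-TZVP//B3LYP-D3(BJ)/def2-SVP raises the barrier, counted from the separated molecules, by 2.3 kcal/mol.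

Where does the step lead? It ends in `CC[C:7]1=[N:2][O:8][C@:4](Cl)(C(=O)OC)[CH2:1]1`, where C7, N2, O8, C4 and C1 form a closed ring. For this end of the path the calculation arrives at a -34.7 kcal/mol reaction energy in electronic energy between the minima at the two ends of the path at B3LYP-D3(BJ)/def2-SVP in the gas phase. Beside it stands a -44.0 kcal/mol reaction energy in electronic energy between the minima at the two ends of the path at ωB97M-V/def2-TZVP//B3LYP-D3(BJ)/def2-SVP in the gas phase.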